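Bonds to account for in `C[C@@H](CC(=O)O)C[OH:6].CN(C)c1cc[n+:3]([C:8](C)=O)cc1.CC(=O)[O-:7]>>C[C@@H](CC(=O)O)C[O:6][C:8](C)=O.CC(=O)[OH:7].CN(C)c1cc[n:3]cc1`: O6-C8 and H6-O7 form, C8-N3 and O6-H6 break. The step is an acyl transfer from an acyl pyridinium ion to an alcohol, with a carboxylate taking the proton.

Now the groups, read off the drawing. C8 is the carbonyl carbon of the acetyl group, carrying a methyl group and the carbonyl oxygen, and in the reactants it is bonded to N3, the ring nitrogen with the formal positive charge. The dimethylamino group stands on the ring carbon para to N3. O6 is the hydroxyl oxygen of the substrate, on a methylene group bonded to the stereocentre. The carboxylic acid group of the substrate is the same on both sides of the drawing. O7 is an oxygen of the acetate, which bears the formal negative charge. In the products O6 carries the acetyl group, the former H6 sits on O7, and N3 is a neutral ring nitrogen.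

Open questions for the saddle point: how long are O6-C8 and C8-N3 there? Where does H6 stand between O6 and O7?

For comparison, the calculation finds a C8-N3 length of 1.46 Å at the start of the path and O6-H6 at 0.97 Å at the start of the path. On the other side it has O6-C8 of length 1.36 Å at the product end of the path and H6-O7 at 0.98 Å at the product end. Around C8 the optimised structure shows an O6-C8 distance of 1.84 Å at the saddle point and C8-N3 at 1.55 Å in the transition state. Around H6 it has O6-H6 at 1.19 Å at the saddle and H6-O7 at 1.22 Å at the saddle.

Lengths alone leave me wanting a second measure: Wiberg bond orders come from GFN2-xTB. Around C8 this gives O6-C8 with a bond order of 0.41 at the transition state and C8-N3 with a bond order of 0.79. Around H6 the values are O6-H6 with a bond order of 0.41 and H6-O7 with a bond order of 0.42.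

How large is the barrier, and where does the step land? For the energies: barriers are counted from the minimum at the start of the path, as gas-phase electronic energy; in that minimum the molecules form one complex. A neural network potential named OrbMol v2 provided both energies and geometries. The potential stands in for ωB97M-V/def2-TZVPD. Each electronic energy includes a correction from a small network trained on related steps at the potential's target DFT level. For this step the calculation shows a 15.0 kcal/mol barrier. The step comes out with an energy change of -14.5 kcal/mol from the first minimum to the last, with the products together as one complex. A single arrangement and conformer of the partners was followed, and a lower one is not ruled out. Electronic energies include no zero-point energy, while a hydrogen moves in this step. Not drawn is a hydrogen bond at the start and at the transition state, from a hydroxyl hydrogen of the substrate that stays on its atom to O7. The path ends with the pyridine off the carbon, and a shallow adduct in between cannot be ruled out at the reference level.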